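The bonds to be made in `COC(=O)[N-:4]/[N+:8](C)=[N:3]/C.C[Se][CH:2]=[CH2:9]>>COC(=O)[N:4]1[N:8](C)[N:3](C)[CH2:9][C@H:2]1[Se]C` are N3-C9 and N4-C2, and both belong to the same step. Nothing breaks outright as drawn: N3-N8 drops to a single bond, and C9-C2 drops to a single bond. N8-N4 is drawn as a single bond on both sides of the arrow.

The three-nitrogen reactant is an open chain. N4 bears the methoxycarbonyl group and a formal negative charge, N8 bears a methyl group and a formal positive charge, and N3, joined to N8 by the drawn double bond, bears the other methyl group. The second reactant is a two-carbon alkene: C2 bears the methylselenyl group and one hydrogen, and C9 is the methylene end. The ends of the chain are N4 and N3, the ends of the alkene are C2 and C9, and these four atoms are the ones that pair up: N4 with the selenium-bearing carbon C2, N3 with the methylene end C9.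

In the drawn product N4, N8, N3, C9 and C2 make a ring of five atoms with single bonds all round it, and both formal charges are gone. The methoxycarbonyl group stays on N4, and the methyl groups stay on N8 and N3. C2 is a stereocentre as drawn, carrying the selenium atom, one hydrogen, N4 and C9. At the saddle point the reacting atoms form a ring of five atoms, and its shape is endo.

Each number in a solvent rests on single points at the gas-phase geometries, in electronic energy at B3LYP-D3(BJ)/def2-SVP, and is set against the gas phase; the barrier is counted from the complex of the two partners; up to 0.5 kcal/mol counts as about the same. For this step the calculation gives a barrier of 13.8 kcal/mol in the gas phase. The conductor-like model raises the barrier by 0.5 kcal/mol in acetonitrile and raises it by 0.3 kcal/mol in toluene: both count as about the same as in the gas phase. SMD raises the barrier by 0.3 kcal/mol in acetonitrile and lowers it by 0.5 kcal/mol in toluene: both count as about the same as in the gas phase. Between the conductor-like model and SMD the barrier differs most for toluene: by 0.8 kcal/mol, SMD's being the lower. By charge is meant the IAO charge. The labelled atoms as drawn are the chain nitrogens N4, N8 and N3 and the alkene carbons C2 and C9: at them N3-C9 and N4-C2 form, N3-N8 drops to a single bond, C9-C2 drops to a single bond, and N8-N4 is drawn single on both sides. The labelled atoms bear 0.37 e less charge, whatever its sign, at the transition state than at the reactant end of the path. In every 100 steps computed alike whose labelled atoms bear over 0.10 e less charge, signs aside, at the transition state, acetonitrile in the conductor-like model lowers the barrier in 31, raises it in 34 and leaves it about the same in 35: this step belongs to the 35 with about the same barrier; in SMD acetonitrile leaves this step's barrier about the same.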